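A: Start with what lay in view. The step as drawn is `Clc1ccccc1[C:1]1=[CH:2][CH2:8]O[CH2:7]1>>Clc1ccccc1-[c:1]1[cH:2][cH:8]o[cH:7]1.[H][H]`. The forecaster saw that drawing, the bonds that change, the level and the medium, and it saw no number of the calculation.

B: Then read the drawing the same way. What is the reactant?

A: The reactant `Clc1ccccc1[C:1]1=[CH:2][CH2:8]O[CH2:7]1` is a five-membered ring with one oxygen. C1 carries the chlorophenyl group and is doubly bonded to C2. C2 is joined to C8, C8 and C7 flank the ring oxygen, and C7 closes the ring back to C1. H8 is on C8 and H7 is on C7. The products are `Clc1ccccc1-c1ccoc1` and `[H][H]`.

B: Which bonds are involved?

A: H8-C8 and C7-H7 break, and H8-H7 forms. C8-C2, C1-C7 and C2-C1 change only in order.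

A: As drawn, from left to right, this step is a loss of dihydrogen from a five-membered ring (a 1,4-elimination across the ring).

B: What did the forecaster weigh on the way to a barrier?

A: The forecaster reasoned that two strong carbon-hydrogen bonds would have to lengthen a great deal before the new bond between the hydrogens was worth much. It expected the five-membered ring to hold H8 and H7 apart, at a cost to the transition state. The forecaster expected the ring oxygen to lend its lone pair to the developing ring sextet, which should lower the barrier somewhat. It judged that the costs would outweigh that help, and it guessed a value for the barrier.

B: And the geometry it pictured?

A: Both carbon-hydrogen bonds should be clearly stretched at the transition state, and H8-H7 should be fairly short yet unfinished. The forecaster concluded that bonds broken and formed would be developed to a like degree and that the transition state would be central.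

B: So how high does the calculation go?

A: Energies first need their footing: what follows is electronic energy at ωB97X-D/def2-SVP on geometries from B3LYP-D3(BJ)/def2-SVP in the gas phase wherever nothing else is named, with each barrier counted from the reactant at its lowest located minimum. Between the two sides of the step, the calculation places a 15.1 kcal/mol reaction energy in electronic energy between the separate, relaxed molecules of the two sides at ωB97X-D/def2-SVP//B3LYP-D3(BJ)/def2-SVP in the gas phase.

B: And the climb itself?

A: With the saddle point and the minima on both sides kept as optimised at B3LYP-D3(BJ)/def2-SVP, the barrier in electronic energy above the reactant at its lowest located minimum in the gas phase comes to 50.4 kcal/mol at B3LYP-D3(BJ)/def2-SVP, 55.1 kcal/mol at B3LYP/6-31G(d), 54.7 kcal/mol at M06-2X/6-311+G(d,p), 54.7 kcal/mol at ωB97X-D/def2-TZVP and 53.4 kcal/mol at ωB97X-D/def2-SVP. The blind forecast of 46.0 kcal/mol for the barrier in electronic energy above the reactant at its lowest located minimum at ωB97X-D/def2-SVP//B3LYP-D3(BJ)/def2-SVP in the gas phase came out 7.4 kcal/mol too low.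

B: Turn to the bonds to hydrogen. Where do they start?

A: The reactant has H8-C8 measuring 1.11 Å at the reactant end of the path and C7-H7 measuring 1.10 Å.

B: And at the saddle point?

A: The bond on C8 comes out with H8-C8 measuring 1.52 Å at the transition state. On the other side of the oxygen, the optimised structure has C7-H7 measuring 1.49 Å. The forecast of 1.48 Å for C7-H7 came out 0.01 Å too short, which counts as a hit.

B: What about the new bond between the two hydrogens?

A: The finished molecule has H8-H7 measuring 0.76 Å at the product end of the path. Back at the saddle point, the computed structure has H8-H7 measuring 1.05 Å at the transition state. The forecast of 1.00 Å for H8-H7 came out 0.05 Å too short, which counts as a hit.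

B: Then what does the electron count look like there?

A: The charges are IAO charges and the bond orders are of Wiberg's kind, in the IAO basis, at B3LYP-D3(BJ)/def2-SVP. The calculation assigns 0.13 e on H8 at the reactant end of the path, and then 0.00 e on H8 at the transition state. The partner on the other carbon carries 0.13 e on H7 at the reactant end of the path, and then 0.01 e on H7 at the transition state.

B: How do the bonds themselves stand at that point?

A: Around the hydrogens there is an H8-H7 bond order of 0.42, an H8-C8 bond order of 0.45 and a C7-H7 bond order of 0.47. Inside the ring the saddle point has a C8-C2 bond order of 1.26, a C1-C7 bond order of 1.20 and a C2-C1 bond order of 1.55.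

B: And the two carbon-hydrogen bonds, taken as a pair?

A: H8-C8 and C7-H7 are about equally far along at the transition state, and along the path H8-C8 and C7-H7 change together. Over the whole step, the path runs in one stage.

B: Where does that leave the saddle point overall?

A: The three forming and breaking bonds have made 48% of their change in bond order on average at the transition state. As for its place on the path, the blind forecast that the transition state would be central holds: the transition state is central.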